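`CN(C)C(=O)[CH:8]=[N+:9]=[N-:5].FC(F)(F)C[C:4]#[CH:2]`

What happens to the bonds when this diazo compound meets the alkyne, and how high is the climb?

Let us take it slowly and start from the two bonds that have to be made, C8-C4 and N5-C2, in the reaction as drawn: `CN(C)C(=O)[CH:8]=[N+:9]=[N-:5].FC(F)(F)C[C:4]#[CH:2]>>CN(C)C(=O)[C@H:8]1[N:9]=[N:5][CH:2]=[C:4]1CC(F)(F)F`. In the drawing, C8-N9 drops to a single bond, and C4-C2 goes from a triple to a double bond. Now read each partner in turn. C8 carries the dimethylamide group and one hydrogen, N9 is the middle nitrogen with the formal plus charge, and N5 is the outer nitrogen with the formal minus charge. In the other partner, C2 is the alkyne carbon with the hydrogen, and C4 carries the methylene group that bears the trifluoromethyl group. Join C8 to C4 and N5 to C2, and a ring closes. Count round it: C8, N9, N5, C2, C4, which makes five atoms. N9 and N5 stay joined and stand next to each other in that ring, and the drawn product carries no formal charges.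

The step drawn here, read from left to right, is a 1,3-dipolar cycloaddition of a diazo compound to an alkyne.

For the numbers ahead: unless something else is named, barriers are counted from the complex of the two partners and given in electronic energy, in the gas phase, at B3LYP-D3(BJ)/def2-SVP. The bond orders are of Wiberg's kind, in the IAO basis.

Now we can walk along the path from the reactant end. Where does the transition state lie? The transition state comes at 33% of the stretch of the path in which the bonds change. Look there at C8 and C4, and at N5 and C2. At 33% of the stretch of the path in which the bonds change, the electronic energy at B3LYP-D3(BJ)/def2-SVP in the gas phase is 21.1 kcal/mol above the complex of the two partners, with C8-C4 at 2.27 Å (bond order 0.29), N5-C2 at 2.24 Å (0.29). At this transition state the reacting atoms form a ring of five atoms, and the carbonyl group on C8 is s-trans: its oxygen lies on the side of its bond to C8 away from the double bond C8-N9.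

How high is the barrier? The calculation gives a 21.1 kcal/mol barrier at B3LYP-D3(BJ)/def2-SVP in the gas phase, in electronic energy, above the complex of the two partners. Beside it stands a 23.7 kcal/mol barrier at ωB97M-V/def2-TZVP//B3LYP-D3(BJ)/def2-SVP in the gas phase, in electronic energy, above the complex of the two partners.

How far have the bond changes come at the transition state? Judged by how far the bond changes have come at the transition state, 27% on average (under 40% early, over 60% late), the transition state is early; the per cent of the stretch says where it lies on the way, which is another measure. The path runs in one stage.

Then return to C8-C4 and N5-C2 on the way down. At 99% of the stretch of the path in which the bonds change, the electronic energy at B3LYP-D3(BJ)/def2-SVP in the gas phase is 35.8 kcal/mol below the complex of the two partners, with C8-C4 at 1.55 Å (bond order 0.98), N5-C2 at 1.53 Å (1.04). From the point at 99% of that stretch the energy has 7.5 kcal/mol yet to fall to the minimum at the product end of the path. The calculation finds a -43.3 kcal/mol reaction energy at B3LYP-D3(BJ)/def2-SVP in the gas phase, in electronic energy, between the minima at the two ends of the path.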